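`Cl[C:3]#[N+:5][O-:4].CS[C:7]1=[CH:1]C(=O)CCC1`

Start with the ring of five atoms in which the bonds change: C3, N5, O4, C1 and C7. You will see where each of them comes from once the reaction stands in front of you: `Cl[C:3]#[N+:5][O-:4].CS[C:7]1=[CH:1]C(=O)CCC1>>CS[C@@:7]12CCCC(=O)[C@@H:1]1[O:4][N:5]=[C:3]2Cl`. The step drawn here, read from left to right, is a 1,3-dipolar cycloaddition of a nitrile oxide to an alkene.

Take the chlorinated partner, `Cl[C:3]#[N+:5][O-:4]`. You can read it as a short chain: chlorine on C3, a triple bond from C3 to N5, and O4 on N5. N5 carries the formal positive charge and O4 the formal negative one.

Now the other partner, `CS[C:7]1=[CH:1]C(=O)CCC1`. You are looking at a six-membered carbon ring with a ketone group. The double bond runs from C7 to C1. C7 carries the methylthio group, while C1 carries a hydrogen and stands next to the ketone carbon.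

Read the right-hand side of the reaction and you find C3 joined to C7 and O4 joined to C1, so two bonds form, C3-C7 and O4-C1, and the five atoms close into a ring. C7-C1 drops to a single bond. C3-N5 is drawn triple on the left and double on the right, and the chlorine stays on C3. C7 and C1 are shared by the new ring and the old one, and the methylthio group stays on C7. Keep those two pairs of atoms, C3 with C7 and O4 with C1, in view from here on.

You need two conventions for everything that comes next. The setting, unless another is named: electronic energy, B3LYP-D3(BJ)/def2-SVP, the gas phase, with a barrier measured from the complex of the two partners. By bond order is meant the Wiberg bond order in the IAO basis.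

Follow the path from the reactant end now, with your eye on C3 and C7, and on O4 and C1. 24% of the way along the stretch of the path in which the bonds change, the electronic energy at B3LYP-D3(BJ)/def2-SVP in the gas phase lies 19.1 kcal/mol above the complex of the two partners; C3-C7 measures 2.27 Å (bond order 0.23), O4-C1 measures 2.37 Å (0.16).

Where does the transition state lie? The transition state comes at 31% of the stretch of the path in which the bonds change.

How high is it? The calculation finds a barrier that comes to 19.6 kcal/mol in electronic energy above the complex of the two partners at B3LYP-D3(BJ)/def2-SVP in the gas phase. Right beside it stands a barrier that comes to 23.6 kcal/mol in electronic energy above the complex of the two partners at ωB97M-V/def2-TZVP//B3LYP-D3(BJ)/def2-SVP in the gas phase.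

And how far have the bonds changed at that point? Judged by how far the bond changes have come at the transition state, 28% on average (under 40% early, over 60% late), the transition state is early; the per cent of the stretch says where it lies on the way, which is another measure. Along the path the bonds change in one stage.

Go on along the path and keep to C3-C7 and O4-C1. 98% of the way along the stretch of the path in which the bonds change, the electronic energy at B3LYP-D3(BJ)/def2-SVP in the gas phase lies 20.3 kcal/mol below the complex of the two partners; C3-C7 measures 1.55 Å (bond order 0.95), O4-C1 measures 1.63 Å (0.83).

The path goes on beyond the point at 98% of that stretch: the energy there is still 11.9 kcal/mol above the minimum at the product end of the path. The step has a -32.2 kcal/mol reaction energy in electronic energy between the minima at the two ends of the path at B3LYP-D3(BJ)/def2-SVP in the gas phase. With the geometries unchanged, a better level, ωB97M-V/def2-TZVP, gives this step a reaction energy of -41.9 kcal/mol.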